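`CCO[C:7]1=[CH:9][N:1](C)[C:2](=[O:4])[C:8]1=O>>CCO[C:7](/[CH:9]=[N:1]/C)=[C:8]=O.[C-:2]#[O+:4]`

`C[N:1]1[CH:9]=[C:7](Cc2ccccc2)[C:8](=O)[C:2]1=[O:4]>>C/[N:1]=[CH:9]/[C:7](Cc1ccccc1)=[C:8]=O.[C-:2]#[O+:4]`

The two reactions drawn here belong to one class: read from left to right, each is a loss of carbon monoxide from a pyrrole-2,3-dione to an imidoylketene.

The ethoxy member and the benzyl member share one five-membered ring, closed by N1, C2, C8, C7 and C9 in that sequence, with a methyl group on N1. In each, C2 carries O4 as a carbonyl oxygen, C8 carries a second carbonyl oxygen, and a double bond joins C7 to C9, which bears one hydrogen. The two neighbouring carbonyl carbons, C2 and C8, are thus both in the ring, and N1 is bonded to C2 and to C9.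

Two bonds break in each reaction, N1-C2 and C2-C8, and no new bond forms between separate atoms. C2 leaves the ring with O4 as carbon monoxide. N1-C9 rises to a double bond, C8-C7 rises to a double bond, C2-O4 rises to a triple bond and C7-C9 drops to a single bond. The ring is thereby opened to a chain in which C8 is the central carbon of a ketene and N1, still holding its methyl group, is doubly bonded to C9.

The one group that is changed stands on C7: the ethoxy group, attached through its oxygen, in the ethoxy member, and the benzyl group, attached through its methylene carbon, in the benzyl member. C7 is an atom whose bonds to C8 and C9 change in order, and it is the direct neighbour of C8, an end of the breaking C2-C8 bond. The group stays on C7 in the imidoylketene, the product formed beside carbon monoxide.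

Either member's barrier starts from the reactant at its lowest located minimum; gaps of 1.0 kcal/mol or less are left uncalled; both kinds of energy are computed on one set of geometries, optimised at B3LYP-D3(BJ)/def2-SVP, with the harmonic frequencies from there; the numbers compared are barriers at B3LYP-D3(BJ)/def2-SVP in the gas phase; 298.15 K and 1 atm, ideal gas, are the conditions of the free energies.

In electronic energy one finds a barrier of 48.2 kcal/mol for the ethoxy member and of 46.1 kcal/mol for the benzyl member; between the two lies a gap of 2.1 kcal/mol, the benzyl member being the lower.

In free energy, the ethoxy member has a barrier of 43.2 kcal/mol and the benzyl member one of 41.5 kcal/mol: the benzyl member has the lower barrier, by 1.7 kcal/mol.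

Going from electronic energy to free energy, the barrier of the ethoxy member moves by -5.0 kcal/mol, that of the benzyl member by -4.6 kcal/mol: the gap (the benzyl member's barrier less the ethoxy member's) goes from -2.1 kcal/mol to -1.7 kcal/mol and so moves by 0.4 kcal/mol.

For the 202 pairs counted in this class, which 139 reactions make up, the same change of the kind of energy moves a barrier by 4.6 kcal/mol in the median and a pair's gap by 0.3 kcal/mol, sizes without sign; eight of ten gaps move by 0.8 kcal/mol or less; the order that is called in electronic energy, in 139 pairs, stands in free energy in 133, is turned round in none and is too close to call in 6; the count takes in this pair too.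

Should a further pair of this class come up, take the gap in electronic energy as the estimate of the gap in free energy, usually to within 0.8 kcal/mol; against a gap's 0.3 kcal/mol, a barrier's own median move is 4.6 kcal/mol: twice as much or more; the 0.8 kcal/mol comes from the spread of the gaps' moves and says nothing of the error of the harmonic treatment.

With 0.4 kcal/mol, the move of this pair's gap lies within the allowance of 0.8 kcal/mol; and the order stands: the lower barrier is the benzyl member's in electronic energy and in free energy.

How often such an estimate holds was counted on some computed cases of the class; for further cases it may hold less often.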